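What the forecaster could see was the drawn reactant `C[C@](N)(CO)CON`, the drawn product `C[C@](N)(CCO)ON`, the list of bonds that change, and the method to be used. What it could not see was any energy, any distance, any bond order. With labels the step reads `C[C@:7](N)([CH2:2]O)[CH2:5][O:3]N>>C[C@@:7](N)([O:3]N)[CH2:5][CH2:2]O`.

The drawing itself is plain enough. C7 is the carbon that carries the methyl group, the amino group, the hydroxymethyl carbon C2 and the methylene C5. C5 carries the aminooxy oxygen O3. In the product C2 sits on C5 and O3 sits on C7. C7-C2 breaks and C5-O3 breaks, while C5-C2 forms and C7-O3 forms. The four reacting atoms make a ring of four atoms at the transition state.

The forecaster reasoned that two groups trade places across neighbouring carbons in a single motion. It reasoned that no pi system assists such an exchange of single bonds, so the barrier should be beyond thermal reach. The forecaster thought the amino group on C7 would steady positive character growing there while C2 departs. It reasoned that the lone pairs on O3 would let the oxygen bridge the two carbons with some ease. The forecaster mistook C2, which carries a hydroxyl group, for a plain alkyl carbon and so judged that C2 would bridge poorly, and it expected this to keep the barrier large. It therefore expected a value below what it would assign to two migrating alkyl groups. The forecaster argued that the same kinds of bonds stand on both sides, and it expected only a mild gain in the product. From that it expected a transition state near the middle of the path. The forming C5-C2 contact should then still be long, and the breaking C5-O3 bond should be stretched.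

Now the geometry. On the way to C5-C2 at 1.53 Å at the product end of the path, the optimised saddle point has C5-C2 at 2.11 Å at the transition state. The forecast of 2.10 Å for C5-C2 is 0.01 Å shorter than the calculated value and counts as a hit. The oxygen starts with C5-O3 at 1.42 Å at the reactant end of the path, and the saddle point shows C5-O3 at 2.10 Å at the transition state. On this distance, the forecast of 1.95 Å for C5-O3 is 0.15 Å shorter than the calculated value and counts as a hit. The other two sides of the ring come out as C7-C2 at 2.25 Å and C7-O3 at 2.48 Å.

How far has each bond come? A word on the measures used: the bond orders are of Wiberg's kind, in the IAO basis and the charges are IAO charges, at B3LYP-D3(BJ)/def2-SVP. For the two breaking bonds, C7-C2 stands at 75% of its change in bond order at the transition state, and C5-O3 stands at 75% of its change in bond order. For the two forming bonds, C5-C2 stands at 38% of its change in bond order, and C7-O3 stands at 5% of its change in bond order. In the calculation along the path C7-O3 lags behind C5-O3, and along the path the bonds change in one stage. The oxygen goes from O3 with a charge of -0.33 e at the reactant end of the path to O3 with a charge of -0.61 e at the transition state. Over the whole ring, on average the four forming and breaking bonds stand at 48% of their change in bond order. As for where the saddle point lies, the blind forecast that the transition state would be central holds: the transition state is central.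

That leaves the height of the climb. The convention for the energies: barriers are counted from the minimum at the reactant end of the path; unless something else is named they are given in electronic energy, in the gas phase, at M06-2X/def2-TZVP//B3LYP-D3(BJ)/def2-SVP. The two ends of the path are separated by a -8.9 kcal/mol reaction energy in electronic energy between the minima at the two ends of the path at M06-2X/def2-TZVP//B3LYP-D3(BJ)/def2-SVP in the gas phase. Between them the calculation finds an 83.9 kcal/mol barrier in electronic energy above the minimum at the reactant end of the path at M06-2X/def2-TZVP//B3LYP-D3(BJ)/def2-SVP in the gas phase. The blind forecast of 58.0 kcal/mol for the barrier in electronic energy above the minimum at the reactant end of the path at M06-2X/def2-TZVP//B3LYP-D3(BJ)/def2-SVP in the gas phase lies 25.9 kcal/mol under the calculated value.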